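Start with the groups around the reacting atoms in `C[C-:2]([CH:1]=[CH2:8])[N+:5]#[C:6]C1OCCO1`. C2 carries the formal negative charge, and on it sit a methyl group, a vinyl group running through C1 to the end carbon C8, and N5. N5 carries the formal positive charge and a triple bond to C6. C6 in turn holds a five-membered ring with two oxygens, attached at the carbon between them.

Now you can read the whole step: `C[C-:2]([CH:1]=[CH2:8])[N+:5]#[C:6]C1OCCO1>>C[C:2]1=[CH:1][CH2:8][C:6](C2OCCO2)=[N:5]1`. Which bond must form? C6-C8 forms, and you can count the new ring in the product: C2, C1, C8, C6 and N5, five atoms. C2-C1 rises to a double bond, C1-C8 drops to a single bond, and N5-C6 drops from a triple to a double bond. The step drawn here, read from left to right, is a 1,5-electrocyclisation of a C-vinyl nitrile ylide.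

The saddle point and the minima on both sides were optimised at B3LYP-D3(BJ)/def2-SVP. Every other level is a single point on those structures. How high is the barrier, and how far does the number differ from level to level? What happens to the reaction energy? Unless something else is named, an energy here is an electronic energy at B3LYP-D3(BJ)/def2-SVP in the gas phase and a barrier is counted from the reactant at its lowest located minimum.

Take the shifts before the barriers, and begin with the dispersion term. What does it do at this saddle point? At B3LYP-D3(BJ)/def2-SVP, in electronic energy, the D3(BJ) dispersion term lowers the barrier, counted from the reactant at its lowest located minimum, by 2.9 kcal/mol. Now change the level altogether. From B3LYP-D3(BJ)/def2-SVP to PBE0-D3(BJ)/def2-TZVP//B3LYP-D3(BJ)/def2-SVP the barrier, counted from the reactant at its lowest located minimum, moves by 0.1 kcal/mol: the two values count as about the same; both barriers are in electronic energy in the gas phase. What about the remaining single point? From B3LYP-D3(BJ)/def2-SVP to ωB97X-D/6-311+G(d,p)//B3LYP-D3(BJ)/def2-SVP the barrier, counted from the reactant at its lowest located minimum, moves by 0.2 kcal/mol: the two values count as about the same; both barriers are in electronic energy in the gas phase.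

And the barriers themselves? The level of the geometry gives a 13.4 kcal/mol barrier at B3LYP-D3(BJ)/def2-SVP in the gas phase, in electronic energy, above the reactant at its lowest located minimum. Next comes a 16.3 kcal/mol barrier at B3LYP/def2-SVP//B3LYP-D3(BJ)/def2-SVP in the gas phase, in electronic energy, above the reactant at its lowest located minimum. Then you meet a 13.5 kcal/mol barrier at PBE0-D3(BJ)/def2-TZVP//B3LYP-D3(BJ)/def2-SVP in the gas phase, in electronic energy, above the reactant at its lowest located minimum. The series closes with a 13.2 kcal/mol barrier at ωB97X-D/6-311+G(d,p)//B3LYP-D3(BJ)/def2-SVP in the gas phase, in electronic energy, above the reactant at its lowest located minimum.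

Now go to the other end of the path, the product with its new ring. What energy does each level assign to the whole step? The level of the geometry gives a reaction energy of -42.7 kcal/mol at B3LYP-D3(BJ)/def2-SVP in the gas phase, in electronic energy, between the reactant and the product, each at its lowest located minimum. Next comes a reaction energy of -41.7 kcal/mol at B3LYP/def2-SVP//B3LYP-D3(BJ)/def2-SVP in the gas phase, in electronic energy, between the reactant and the product, each at its lowest located minimum. Then you meet a reaction energy of -48.1 kcal/mol at PBE0-D3(BJ)/def2-TZVP//B3LYP-D3(BJ)/def2-SVP in the gas phase, in electronic energy, between the reactant and the product, each at its lowest located minimum. The series closes with a reaction energy of -50.0 kcal/mol at ωB97X-D/6-311+G(d,p)//B3LYP-D3(BJ)/def2-SVP in the gas phase, in electronic energy, between the reactant and the product, each at its lowest located minimum.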